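I start with what the forecaster could see. It had the drawn structures, the list of bonds that change, the level and the medium. It had no number from the calculation. I put myself in the same seat and read the drawing.

The reactant is `C=NC(C)(C)CO`. With labels it reads `C[C:9](C)([N:7]=[CH2:8])[CH2:6]O`. C8 is the imine carbon and it carries H8. N7 is doubly bonded to C8 and singly bonded to C9. C9 carries two methyl groups and C6. C6 is the methylene carbon that bears the hydroxyl group.

Now the products. One is `[CH-:8]=[N+:7]=[C:9](C)C`, drawn with a formal negative charge on C8 and a formal positive charge on N7. The other is `[CH3:6]O`. I read off what must happen. C8-H8 breaks. C9-C6 breaks. C6-H8 forms. The hydrogen ends up on the carbon that leaves.

Next, the forecaster's line of thought. The forecaster reasoned that H8 would have to cross within a tight cyclic array of atoms. It reasoned that this geometry should make the transfer costly. The forecaster judged the charge-separated product to be high in energy, and it thought that the release of a small closed-shell molecule would be the only compensation. The forecaster thought that the methyl groups on C9 and the hydroxyl group on C6 would help but should fall short of offsetting that cost. From both points it expected a very high barrier. The forecaster argued that a step so costly in energy should have a transition state that looks like the products. It therefore expected a late transition state. C9-C6 should then be largely broken there, and H8 should be well detached from C8.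

I turn to the calculation. Geometry comes before energy. I begin with the hydrogen's old bond. The optimised structures show C8-H8 measuring 1.10 Å at the reactant end of the path and C8-H8 measuring 1.35 Å at the transition state. On that distance, the forecast of 1.48 Å for C8-H8 is 0.13 Å longer than the calculated value and counts as a hit.

Now the hydrogen's new partner. At the saddle point, C8-H8 at the transition state, 1.35 Å, is shorter than C6-H8, 1.44 Å.

Then the carbon-carbon bond. I find C9-C6 measuring 1.54 Å at the reactant end of the path and C9-C6 measuring 2.52 Å at the transition state. The forecast of 2.25 Å for C9-C6 is 0.27 Å shorter than the calculated value.

Lengths are one view. Bond orders are another. I fix the convention once: charges are IAO charges and bond orders are Wiberg bond orders in the IAO basis, at B3LYP-D3(BJ)/def2-SVP. For the hydrogen's two bonds, C6-H8 has made 46% of its change in bond order at the transition state, and C8-H8 has made 45% of its change in bond order. For the carbon-carbon bond, C9-C6 has made 69% of its change in bond order. The bond to nitrogen shows a C9-N7 bond order of 1.35. I also look at C6, the carbon that departs. It carries a charge of -0.05 e on C6 at the reactant end of the path and a charge of -0.24 e on C6 at the transition state.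

How does the whole set of bonds stand? The computed answer is that on average the three forming and breaking bonds stand at 53% of their change in bond order. As for the shape of the path, the path runs in one stage. Where the saddle point sits along it is the next question, and here the blind forecast that the transition state would be late does not hold: the transition state is central.

Only the energies remain. One convention covers them: the level is ωB97M-V/def2-TZVP//B3LYP-D3(BJ)/def2-SVP in the gas phase and the energies are given in electronic energy, unless something else is named; a barrier is counted from the minimum at the reactant end of the path. The two ends of the path are linked by a reaction energy in electronic energy between the minima at the two ends of the path at ωB97M-V/def2-TZVP//B3LYP-D3(BJ)/def2-SVP in the gas phase that comes to 45.6 kcal/mol. For the climb the calculation gives a barrier of 86.6 kcal/mol in electronic energy above the minimum at the reactant end of the path at ωB97M-V/def2-TZVP//B3LYP-D3(BJ)/def2-SVP in the gas phase. Against that number, the blind forecast of 78.0 kcal/mol for the barrier in electronic energy above the minimum at the reactant end of the path at ωB97M-V/def2-TZVP//B3LYP-D3(BJ)/def2-SVP in the gas phase lies 8.6 kcal/mol under the calculated value.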